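`O=[C:3]=[CH:4]Br.C1COC(C[CH:5]=[O:2])O1`

The one position that varies in this series is the group on C4: bromo, fluoro, methyl, chloro. The partner stays the same throughout, `O=CCC1OCCO1`, an aldehyde whose short chain ends in a five-membered ring with two oxygens.

The bromo case as drawn: `O=[C:3]=[CH:4]Br.C1COC(C[CH:5]=[O:2])O1>>O=[C:3]1[C@@H:4](Br)[C@@H:5](CC2OCCO2)[O:2]1`. The other three start from `O=C=CF`, `CC=C=O` and `O=C=CCl`.

All four share the same bond changes. C4-C5 forms and C3-O2 forms. C4-C3 drops to a single bond, and C5-O2 drops to a single bond. The drawn product `O=[C:3]1[O:2][C@H:5](CC2OCCO2)[C@@H:4]1Br` has a four-membered ring holding one oxygen and a carbonyl group. The group that differs sits directly on C4, the carbon that bonds to the aldehyde carbon C5. As drawn, the members fall into two sets: three carry a halogen on C4, and one carries a carbon group, methyl.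

Open questions for later me: how high is each climb, and which other quantity changes along with it from group to group?

For the energies, barriers are counted from the separated molecules; unless something else is named they are given in electronic energy, in the gas phase, at ωB97M-V/def2-TZVP//B3LYP-D3(BJ)/def2-SVP. In the calculation, in rising order of the barrier in electronic energy above the separated molecules at ωB97M-V/def2-TZVP//B3LYP-D3(BJ)/def2-SVP in the gas phase: the fluoro member, 13.2 kcal/mol; the chloro member, 18.5 kcal/mol; the bromo member, 19.9 kcal/mol; the methyl member, 23.1 kcal/mol. The spread across the four is a range of 9.9 kcal/mol between the lowest and the highest value of the barrier in electronic energy above the separated molecules at ωB97M-V/def2-TZVP//B3LYP-D3(BJ)/def2-SVP in the gas phase in the series.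

Now the new carbon-carbon contact at the saddle point. The optimised structures have C4-C5 measuring 2.34 Å at the transition state of the bromo member and C4-C5 measuring 2.37 Å at the transition state of the fluoro member. Next to these stand C4-C5 measuring 2.28 Å at the transition state of the methyl member and C4-C5 measuring 2.38 Å at the transition state of the chloro member. Does that distance go along with the barrier?

Among the four members, in every pair that differs in both, the lower barrier in electronic energy above the separated molecules at ωB97M-V/def2-TZVP//B3LYP-D3(BJ)/def2-SVP in the gas phase goes with the longer C4-C5 distance at the transition state; in two further pairs the barrier differs though that distance does not.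

Now the overall energy of each reaction. The ring closure with the bromo group comes out at a reaction energy of -37.4 kcal/mol in electronic energy between the separate, relaxed molecules of the two sides at ωB97M-V/def2-TZVP//B3LYP-D3(BJ)/def2-SVP in the gas phase for the bromo member. With the fluoro group, the computed figure is a reaction energy of -45.8 kcal/mol in electronic energy between the separate, relaxed molecules of the two sides at ωB97M-V/def2-TZVP//B3LYP-D3(BJ)/def2-SVP in the gas phase for the fluoro member. The methyl group brings a reaction energy of -35.5 kcal/mol in electronic energy between the separate, relaxed molecules of the two sides at ωB97M-V/def2-TZVP//B3LYP-D3(BJ)/def2-SVP in the gas phase for the methyl member. The chloro group gives a reaction energy of -38.4 kcal/mol in electronic energy between the separate, relaxed molecules of the two sides at ωB97M-V/def2-TZVP//B3LYP-D3(BJ)/def2-SVP in the gas phase for the chloro member. Does the reaction energy go along with the barrier here?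

Among the four members, in every pair that differs in both, the lower barrier in electronic energy above the separated molecules at ωB97M-V/def2-TZVP//B3LYP-D3(BJ)/def2-SVP in the gas phase goes with the lower reaction energy between the separate, relaxed molecules of the two sides; in one further pair the barrier differs though the reaction energy does not.

For the rest of these notes, charges are IAO charges and bond orders are Wiberg bond orders in the IAO basis, at B3LYP-D3(BJ)/def2-SVP. Where does the saddle point sit on the path? The transition state is early in all four members.

How far have the two new bonds come in each member? In the bromo structure, C4-C5 has made 28% of its change in bond order at the transition state of the bromo member, and C3-O2 has made 41% of its change in bond order. Turning to fluoro, C4-C5 has made 24% of its change in bond order at the transition state of the fluoro member, and C3-O2 has made 34% of its change in bond order. With methyl on C4, C4-C5 has made 32% of its change in bond order at the transition state of the methyl member, and C3-O2 has made 38% of its change in bond order. And for chloro, C4-C5 has made 26% of its change in bond order at the transition state of the chloro member, and C3-O2 has made 42% of its change in bond order.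

Last, the charges on the reacting atoms, one atom at a time. At the carbon of the new carbon-oxygen bond, in rising order of the charge on C3 at the transition state: the fluoro member, 0.40 e; the chloro member, 0.43 e, and the bromo member, 0.44 e, and the methyl member, 0.45 e, about the same. At its oxygen end, in rising order of the charge on O2 at the transition state: the methyl member, -0.43 e; the fluoro member, -0.39 e, and the bromo member, -0.38 e, and the chloro member, -0.37 e, about the same. C4 is the atom carrying the group that varies. In the optimised structures, in rising order of the charge on C4 at the transition state: the bromo member, -0.37 e; the chloro member, -0.31 e; the methyl member, -0.26 e; the fluoro member, -0.01 e. Does the charge on C4 go along with the barrier?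

Among the four members, in four of the six pairs that differ in both, the lower barrier in electronic energy above the separated molecules at ωB97M-V/def2-TZVP//B3LYP-D3(BJ)/def2-SVP in the gas phase goes with the less negative charge on C4 at the transition state, in the other two with the more negative: the two do not go one way together.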